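`C/[N+:9]([CH2-:7])=[CH:1]\c1ccc(F)cc1.Cl[C:4]#[CH:6]>>C[N:9]1[CH2:7][CH:6]=[C:4](Cl)[C@H:1]1c1ccc(F)cc1`

`C/[N+:9]([CH2-:7])=[CH:1]\[C:8](C)=O.Cl[C:4]#[CH:6]>>C[N:9]1[CH2:7][CH:6]=[C:4](Cl)[C@@H:1]1[C:8](C)=O`

One class holds both reactions shown: taken from left to right as drawn, either one is a 1,3-dipolar cycloaddition of an azomethine ylide to an alkyne.

The single change between the two structures lies on C1: the 4-fluorophenyl member carries a 4-fluorophenyl group there, and the acetyl member carries an acetyl group, bonded through its carbonyl carbon C8. On the left-hand side of each reaction stand two molecules. One is the azomethine ylide, an open chain of C7, N9 and C1, in which N9 bears a positive formal charge, C7 is a methylene end with a negative formal charge, and C1 is double-bonded to N9. The other is chloroethyne, with chlorine on C4 and hydrogen on C6, the two carbons joined by a triple bond. On the right-hand side stands one neutral molecule with a five-membered ring of N9, C7, C6, C4 and C1. That ring holds two bonds that the left-hand side lacks, C1-C4 and C7-C6. No link between two atoms is gone: C1-N9 drops to a single bond, and C4-C6 is a double bond on the right-hand side. C1 is itself an atom whose bonds change, and on the right-hand side the varied group sits on this ring carbon, between N9 and C4.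

Lower means more negative or less positive, and a lower member is named only where the two differ by more than 1.0 kcal/mol; what is compared throughout is the reaction energy at B3LYP-D3(BJ)/def2-SVP in the gas phase; right-hand side less left-hand side, taken between the separate, relaxed molecules of the two sides: that is either member's reaction energy; neither kind of energy has structures of its own: structures and harmonic frequencies are those of B3LYP-D3(BJ)/def2-SVP; zero-point correction means adding, for each molecule, the energy that its harmonic vibrations keep at absolute zero.

For the reaction energy in electronic energy the calculation returns -92.5 kcal/mol for the 4-fluorophenyl member and -76.5 kcal/mol for the acetyl member; the 4-fluorophenyl member's reaction energy is the lower of the two, by 16.0 kcal/mol.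

In the zero-point-corrected energy the 4-fluorophenyl member shows a reaction energy of -87.9 kcal/mol, the acetyl member one of -72.5 kcal/mol, so that the 4-fluorophenyl member lies 15.4 kcal/mol lower.

On paper, the acetyl member's reaction forwards and the 4-fluorophenyl member's backwards add up to an exchange, whose energy is the acetyl member's reaction energy less the 4-fluorophenyl member's.

The 4-fluorophenyl member's reaction energy shifts by +4.6 kcal/mol between electronic energy and the zero-point-corrected energy; the acetyl member's shifts by +4.0 kcal/mol; the difference reads +16.0 kcal/mol in electronic energy and +15.4 kcal/mol in the zero-point-corrected energy and so changes by 0.6 kcal/mol.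

For this class the count runs over 545 pairs, which draw on 374 reactions: signs aside, the median is 4.8 kcal/mol for a reaction energy's shift and 0.3 kcal/mol for a difference's change, and 0.7 kcal/mol bounds the change in eight pairs out of ten; 468 pairs can be ranked in electronic energy, and in the zero-point-corrected energy the ranking is unchanged in 458, reversed in none and lost, as too close, in 10; this pair was itself counted.

For one more pair from the class, take the difference in the zero-point-corrected energy to be its value in electronic energy: within 0.7 kcal/mol of that value eight times out of ten; of the 468 ranked pairs the ranking survives in 458; single reaction energies are shifted at least twice as much, 4.8 kcal/mol against 0.3 kcal/mol in the median; the 0.7 kcal/mol reflects how the differences scatter, not how accurate the harmonic treatment is.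

In this pair the difference changes by 0.6 kcal/mol, within the rule's 0.7 kcal/mol; in electronic energy as in the zero-point-corrected energy, the lower reaction energy belongs to the 4-fluorophenyl member.

How often such an estimate holds was counted on some computed cases of the class; for further cases it may hold less often.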